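The forecaster had the two structures, the bonds that change, the level and the medium in front of it, and it had no number from the calculation: no energy, no distance, no charge. The step it looked at is this one: `C[S:5][O:8][C:1]1([C:6]#[C:4]C#N)CCCC1>>C[S@@:5](=[O:8])[C:4](C#N)=[C:6]=[C:1]1CCCC1`. The step drawn here, read from left to right, is a [2,3]-sigmatropic rearrangement of a propargylic sulfenate to an allenyl sulfoxide.

Take the drawing from left to right. On the left, the sulfur S5 carries a methyl group and is bonded to O8. O8 is bonded to C1, a member of a cyclopentane ring. C1 also holds the alkyne: C6 is bonded to C1, C6 is triple-bonded to C4, and C4 bears the cyano group. On the right, S5 is bonded to C4 and doubly bonded to O8, and C4, C6 and C1 make up the allene chain, with the ring carbon C1 at its end. So C4-S5 forms and C1-O8 breaks in the same step, while C6-C1 rises to a double bond. The reacting atoms S5, O8, C1, C6 and C4 form a ring of five atoms at the transition state.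

The forecaster reasoned that the alkyl surroundings of C1 would ease the loosening of the carbon-oxygen bond. It reasoned that the cyano group would pull electron density out of the alkyne and, mistakenly, that this would make C4 the site that the sulfur lone pair should seek; in fact a cyano group makes the far alkyne carbon, here C6, the electrophilic one. The forecaster judged that a weak sulfenate going over to a strongly bound sulfoxide should make the step clearly downhill. It expected an early transition state from this, with the new carbon-sulfur bond still long and the carbon-oxygen bond stretched only in part. The forecaster concluded that the barrier should be low, and it guessed a length for each of the two bonds at the saddle point.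

Now the calculation. The path has a single stage. The computed path sets out from a C1-O8 distance of 1.44 Å at the reactant end of the path. The optimised saddle point has a C1-O8 distance of 1.97 Å at the transition state. The forecast of 2.00 Å for C1-O8 is 0.03 Å longer than the calculated value and counts as a hit. On the sulfur side, the same structure has a C4-S5 distance of 2.50 Å. The forecast of 2.45 Å for C4-S5 is 0.05 Å shorter than the calculated value and counts as a hit. The finished bond in the sulfoxide has a C4-S5 distance of 1.90 Å at the product end of the path.

Energies come next, and unless the sentence names something else, read every energy as electronic energy at ωB97M-V/def2-TZVP on geometries from B3LYP-D3(BJ)/def2-SVP in the gas phase and every barrier as measured from the minimum at the reactant end of the path. The overall step comes with a -2.0 kcal/mol reaction energy in electronic energy between the minima at the two ends of the path at ωB97M-V/def2-TZVP//B3LYP-D3(BJ)/def2-SVP in the gas phase. At this level the step is less downhill than the forecaster expected. To reach the sulfoxide the molecule has to cross a barrier that comes to 22.1 kcal/mol in electronic energy above the minimum at the reactant end of the path at ωB97M-V/def2-TZVP//B3LYP-D3(BJ)/def2-SVP in the gas phase. The blind forecast of 13.0 kcal/mol for the barrier in electronic energy above the minimum at the reactant end of the path at ωB97M-V/def2-TZVP//B3LYP-D3(BJ)/def2-SVP in the gas phase lies 9.1 kcal/mol under the calculated value.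

That leaves the electrons and the bonds at the saddle point, and the charges are IAO charges and the bond orders are of Wiberg's kind, in the IAO basis, at B3LYP-D3(BJ)/def2-SVP. S5 has a charge of 0.33 e on S5 at the reactant end of the path and then a charge of 0.65 e on S5 at the transition state. O8 has a charge of -0.51 e on O8 at the reactant end of the path and then a charge of -0.67 e on O8 at the transition state. C1 has a charge of 0.21 e on C1 at the reactant end of the path and then a charge of 0.14 e on C1 at the transition state.

The two bonds named in the drawing show a C4-S5 bond order of 0.26 and a C1-O8 bond order of 0.41. Elsewhere in the ring of reacting atoms the structure has a C6-C1 bond order of 1.35, a C4-C6 bond order of 2.28 and an O8-S5 bond order of 1.14. How far have the two drawn bonds come? C4-S5 stands at 35% of its change in bond order, and C1-O8 stands at 56% of its change in bond order. On average the two forming and breaking bonds stand at 46% of their change in bond order, and the structure has a synchronicity of 0.77 at the transition state. The blind forecast that the transition state would be early does not hold: the saddle point is central.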